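Let us start with what is drawn. The reactant is `CC(C)[C:2](=[O:8])[O:5][CH2:1][NH2:3]`. An isopropyl group sits on the carbonyl carbon C2, which is double-bonded to O8 and single-bonded to O5. O5 carries the methylene carbon C1, and C1 carries the amino nitrogen N3 with the hydrogen H3 that we are interested in. The products are the acid `CC(C)[C:2]([OH:8])=[O:5]` and the imine `[NH:3]=[CH2:1]`.

Reading one side against the other, we get the list of changes. O8-H3 forms. N3-H3 breaks. C1-O5 breaks. C1-N3 rises to a double bond, C2-O5 rises to a double bond, and C2-O8 drops to a single bond. The atoms H3, N3, C1, O5, C2 and O8 close a ring of six atoms at the transition state, and the isopropyl group lies outside that ring.

What would one expect from the structures alone? The forecaster reasoned that the lone pair on N3 would push toward C1 as the ester oxygen departs. It reasoned that this help should bring the barrier beneath that of an ester elimination lacking such an amino group. The forecaster thought that positive charge on N3 would make H3 acidic, so that N3-H3 should stretch before O8-H3 is made. The forecaster judged that the heavy-atom motion would be about midway at the saddle point, which should make the transition state central. It reasoned that a cleavage set apart from the proton transfer would give a path in two stages through one transition state.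

Now we walk the path, and two conventions go on the board. On energies, what follows is electronic energy at B3LYP-D3(BJ)/def2-SVP in the gas phase wherever nothing else is named, with each barrier counted from the minimum at the reactant end of the path. On the bonding measures, by bond order is meant the Wiberg bond order in the IAO basis, by charge the IAO charge.

We begin at the reactant end and look at three things: how close H3 stands to O8, what N3 still holds of it, and the state of the link between C1 and O5. 2% into the stretch of the path in which the bonds change, the electronic energy at B3LYP-D3(BJ)/def2-SVP in the gas phase stands at 5.5 kcal/mol above the minimum at the reactant end of the path; O8-H3 is 2.01 Å long (bond order 0.04), N3-H3 is 1.01 Å long (0.87), C1-O5 is 1.55 Å long (0.78).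

The next place to stop is the top of the profile. Where is it? In the calculation, the transition state lies at 72% of the stretch of the path in which the bonds change. We look at the same three contacts there, with an eye on where H3 sits between its two partners. 72% into the stretch of the path in which the bonds change, the electronic energy at B3LYP-D3(BJ)/def2-SVP in the gas phase stands at 24.7 kcal/mol above the minimum at the reactant end of the path; O8-H3 is 1.32 Å long (bond order 0.34), N3-H3 is 1.19 Å long (0.54), C1-O5 is 2.16 Å long (0.24).

How do the three bonds compare at this point? For the proton and its two partners, at the transition state, N3-H3 and O8-H3 are about equally far along. For the heavy-atom bond, C1-O5 is further along than O8-H3 at the transition state.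

That gives us the height of the climb. The path's own level yields a 24.7 kcal/mol barrier in electronic energy above the minimum at the reactant end of the path at B3LYP-D3(BJ)/def2-SVP in the gas phase. A single-point energy on the same geometries yields a 29.3 kcal/mol barrier in electronic energy above the minimum at the reactant end of the path at ωB97M-V/def2-TZVP//B3LYP-D3(BJ)/def2-SVP in the gas phase.

We can now go down the list on the left of the board. On the height, the blind forecast of 33.0 kcal/mol for the barrier in electronic energy above the minimum at the reactant end of the path at B3LYP-D3(BJ)/def2-SVP in the gas phase was 8.3 kcal/mol too high. The blind forecast that the transition state would be central holds: judged by how far the bond changes have come, the transition state is central. As for the two bonds to H3, the forecast that N3-H3 would change before O8-H3 along the path stays open: the calculation does not settle it. And for the course of the path as a whole, the forecast that the path would run in two stages does not hold: along the path the bonds change in one stage.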